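Let us put the reactant on the board, `Oc1ccc(/[CH:8]=[CH:5]\[O:6][CH2:2][CH:4]=[CH2:9])cc1`, and read it as drawn. C8 carries the ring that bears the hydroxyl group at its opposite position, and C8 is doubly bonded to C5. C5 is bonded to O6, and O6 to the methylene C2. C2 leads on to C4, and C4 is doubly bonded to the terminal methylene C9. We have a chain of six atoms, C8, C5, O6, C2, C4, C9, with a double bond at each end and the oxygen in the middle.

Now the product, `Oc1ccc([C@@H:8]([CH2:9][CH:4]=[CH2:2])[CH:5]=[O:6])cc1`. C8-C9 forms. O6-C2 breaks. C5-O6 rises to a double bond, giving the aldehyde group, and C2-C4 rises to a double bond, giving a new terminal alkene. C8-C5 drops to a single bond, and C4-C9 drops to a single bond as well. C8 becomes a stereocentre that holds the aryl ring, the aldehyde carbon and the allyl chain. In the calculation the reacting atoms form a ring of six atoms at the saddle point, and its shape is a boat.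

What do we want to know from here? How high is the climb to this saddle point? From which minimum do we count it? And what does the same geometry give when we hand it to other levels of theory?

Before any energy goes on the board we fix our convention: unless something else is named, an energy here is an electronic energy at ωB97M-V/def2-TZVP on geometries from B3LYP-D3(BJ)/def2-SVP in the gas phase, and a barrier is counted from the reactant at its lowest located minimum.

On that footing the calculation gives a barrier of 35.3 kcal/mol in electronic energy above the reactant at its lowest located minimum at ωB97M-V/def2-TZVP//B3LYP-D3(BJ)/def2-SVP in the gas phase.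

That is one starting point. The path itself, followed back from the saddle point, ends in a minimum of its own, and counting from there we find a barrier of 32.4 kcal/mol in electronic energy above the minimum at the reactant end of the path at ωB97M-V/def2-TZVP//B3LYP-D3(BJ)/def2-SVP in the gas phase.

Next we keep the geometries and change the level, and with the saddle point and the minima on both sides kept as optimised at B3LYP-D3(BJ)/def2-SVP, the barrier in electronic energy above the reactant at its lowest located minimum in the gas phase comes to 27.7 kcal/mol at B3LYP-D3(BJ)/def2-SVP, 25.7 kcal/mol at B3LYP-D3(BJ)/6-31G(d), 26.2 kcal/mol at B3LYP-D3(BJ)/def2-TZVP, 35.8 kcal/mol at ωB97X-D/def2-SVP and 35.3 kcal/mol at ωB97M-V/def2-TZVP.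

We can also write these as shifts against the level of the geometry. Within the same functional, going from B3LYP-D3(BJ)/def2-SVP to B3LYP-D3(BJ)/6-31G(d)//B3LYP-D3(BJ)/def2-SVP, in electronic energy in the gas phase, lowers the barrier, counted from the reactant at its lowest located minimum, by 2.0 kcal/mol.

With the other basis set, going from B3LYP-D3(BJ)/def2-SVP to B3LYP-D3(BJ)/def2-TZVP//B3LYP-D3(BJ)/def2-SVP, in electronic energy in the gas phase, lowers the barrier, counted from the reactant at its lowest located minimum, by 1.5 kcal/mol.

Changing the functional at the same basis set, going from B3LYP-D3(BJ)/def2-SVP to ωB97X-D/def2-SVP//B3LYP-D3(BJ)/def2-SVP, in electronic energy in the gas phase, raises the barrier, counted from the reactant at its lowest located minimum, by 8.1 kcal/mol.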